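`N#CC[N:3]=[N+:6]=[N-:4].C[C:9](CO)=[CH2:7]`

Let us start at the board with the bonds. N3-C9 forms and N4-C7 forms; these are the two new bonds. We have the azide `N#CC[N:3]=[N+:6]=[N-:4]`, whose N3 carries the cyanomethyl group, with N6 in the middle and N4 at the open end. Opposite it we draw the alkene `C[C:9](CO)=[CH2:7]`, where C9 bears a methyl group and a hydroxymethyl group and C7 is the methylene end. In the drawings C9-C7 drops to a single bond and N3-N6 drops to a single bond. What we get is `C[C@:9]1(CO)[N:3](CC#N)[N:6]=[N:4][CH2:7]1`, a five-membered ring as drawn, with the substituted nitrogen next to the quaternary carbon.

At the saddle point the reacting atoms N3, N6, N4, C7 and C9 form a ring of five atoms. The saddle point and the minima on both sides were optimised at B3LYP-D3(BJ)/def2-SVP, and every other level we write down is a single point on those structures.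

How high is the climb from the two separate molecules, and what does the ring closure give back? Before we write any energy we fix our convention: what follows is electronic energy at B3LYP-D3(BJ)/def2-SVP in the gas phase wherever nothing else is named, with each barrier counted from the separated molecules. For the geometry's own level the calculation gives a barrier in electronic energy above the separated molecules at B3LYP-D3(BJ)/def2-SVP in the gas phase that comes to 9.8 kcal/mol. On the product side we write a reaction energy of -33.8 kcal/mol in electronic energy between the separate, relaxed molecules of the two sides at B3LYP-D3(BJ)/def2-SVP in the gas phase.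

How far does that number differ once we change the level and keep the structures? We take the names in order, beginning with the nearest relative. There we find a barrier in electronic energy above the separated molecules at B3LYP-D3(BJ)/6-31G(d)//B3LYP-D3(BJ)/def2-SVP in the gas phase that comes to 8.9 kcal/mol. Set against our starting value, in electronic energy in the gas phase, the change from B3LYP-D3(BJ)/def2-SVP to B3LYP-D3(BJ)/6-31G(d)//B3LYP-D3(BJ)/def2-SVP moves the barrier, counted from the separated molecules, by 0.9 kcal/mol, which counts as about the same.

Next on the board is the same name with its dispersion term taken off. The single points yield a barrier in electronic energy above the separated molecules at B3LYP/6-31G(d)//B3LYP-D3(BJ)/def2-SVP in the gas phase that comes to 17.0 kcal/mol. As for the shift, in electronic energy in the gas phase, the change from B3LYP-D3(BJ)/def2-SVP to B3LYP/6-31G(d)//B3LYP-D3(BJ)/def2-SVP raises the barrier, counted from the separated molecules, by 7.2 kcal/mol. The product side at this level shows a reaction energy of -26.5 kcal/mol in electronic energy between the separate, relaxed molecules of the two sides at B3LYP/6-31G(d)//B3LYP-D3(BJ)/def2-SVP in the gas phase.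

Then we turn to a different family. Here we write a barrier in electronic energy above the separated molecules at M06-2X/6-31G(d)//B3LYP-D3(BJ)/def2-SVP in the gas phase that comes to 13.7 kcal/mol, and beside it a reaction energy of -41.4 kcal/mol in electronic energy between the separate, relaxed molecules of the two sides at M06-2X/6-31G(d)//B3LYP-D3(BJ)/def2-SVP in the gas phase. Against the geometry's own level, in electronic energy in the gas phase, the change from B3LYP-D3(BJ)/def2-SVP to M06-2X/6-31G(d)//B3LYP-D3(BJ)/def2-SVP raises the barrier, counted from the separated molecules, by 3.9 kcal/mol.

One level remains on our list. It comes with a barrier in electronic energy above the separated molecules at ωB97X-D/6-311+G(d,p)//B3LYP-D3(BJ)/def2-SVP in the gas phase that comes to 15.7 kcal/mol. For the ring closure we note a reaction energy of -36.3 kcal/mol in electronic energy between the separate, relaxed molecules of the two sides at ωB97X-D/6-311+G(d,p)//B3LYP-D3(BJ)/def2-SVP in the gas phase. For the barrier, in electronic energy in the gas phase, the change from B3LYP-D3(BJ)/def2-SVP to ωB97X-D/6-311+G(d,p)//B3LYP-D3(BJ)/def2-SVP raises the barrier, counted from the separated molecules, by 5.9 kcal/mol.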